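`O=c1o[cH:1][cH:6][cH:7][c:2]1F.CO[C:9]#[C:4]C`

One group separates the two reactions: the alkyne carbon C9 carries a methoxy group in `CO[C:9]#[C:4]C` and a bromo group in `C[C:4]#[C:9]Br`. The methyl group on C4 stays, and so does the ring molecule, `O=c1o[cH:1][cH:6][cH:7][c:2]1F`, in which C2 bears the fluorine and C1 stands next to the ring oxygen, across the ring from C2. The methoxy reaction is drawn as `O=c1o[cH:1][cH:6][cH:7][c:2]1F.CO[C:9]#[C:4]C>>CO[C:9]1=[C:4](C)[C@:2]2(F)C(=O)O[C@H:1]1[CH:6]=[CH:7]2`, the bromo reaction as `O=c1o[cH:1][cH:6][cH:7][c:2]1F.C[C:4]#[C:9]Br>>C[C:4]1=[C:9](Br)[C@@H:1]2OC(=O)[C@@:2]1(F)[CH:7]=[CH:6]2`. In both, C2-C4 forms, C1-C9 forms, C4-C9 drops from a triple to a double bond, and C7-C6 rises to a double bond. The varied group stands directly on an atom that gains a bond, and C4, its neighbour, gains the other one.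

What has to be known before anyone speaks of an effect? Does the swap touch the barrier at all, and by how much? Does it reach C1-C9 alone, or C2-C4 as well? What charge sits on the two alkyne carbons?

For the energies, read every energy as electronic energy at ωB97M-V/def2-TZVP on geometries from B3LYP-D3(BJ)/def2-SVP in the gas phase unless the sentence names something else, and every barrier as measured from the separated molecules. On the barrier itself, from the methoxy member to the bromo member the barrier in electronic energy above the separated molecules at ωB97M-V/def2-TZVP//B3LYP-D3(BJ)/def2-SVP in the gas phase goes up by 1.7 kcal/mol, from 19.0 kcal/mol to 20.7 kcal/mol.

A pair of barriers leaves the structures behind them still to be inspected. For what comes next, by bond order is meant the Wiberg bond order in the IAO basis, by charge the IAO charge, at B3LYP-D3(BJ)/def2-SVP.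

The group sits on C9. The bond to ask about now is C1-C9: how long is it in each member? C1-C9 at the transition state of the bromo member, 2.13 Å, is longer than that bond at the transition state of the methoxy member, 2.06 Å. Has the other end of the alkyne moved as well? C2-C4 at the transition state of the bromo member, 2.43 Å, is shorter than that bond at the transition state of the methoxy member, 2.50 Å.

Within each member, how do the two distances compare? C1-C9 at the transition state of the methoxy member, 2.06 Å, is shorter than C2-C4, 2.50 Å, and at the transition state of the methoxy member, C2-C4 is less advanced than C1-C9. Then the bromo pair: C2-C4 at the transition state of the bromo member, 2.43 Å, is longer than C1-C9, 2.13 Å. Where on the path do these structures stand? The transition state is early in both members.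

A distance is one thing, a charge another. What sits on the carbon that carries the group, and on its neighbour? The charge on C9 at the transition state of the bromo member, -0.20 e, is more negative than that at the transition state of the methoxy member, 0.11 e, and the charge on C4 at the transition state of the bromo member, -0.02 e, is more positive than that at the transition state of the methoxy member, -0.11 e. And on the ring carbons that receive them? The two members are about the same in the charge on C2 and the charge on C1, all at the transition state.

How far does the barrier difference hang on the method? With the method of the geometries, the barrier in electronic energy above the separated molecules at B3LYP-D3(BJ)/def2-SVP in the gas phase for the methoxy member, 14.8 kcal/mol, and that for the bromo member, 15.7 kcal/mol, are about the same. Where does the step end? The reaction energy in electronic energy between the separate, relaxed molecules of the two sides at ωB97M-V/def2-TZVP//B3LYP-D3(BJ)/def2-SVP in the gas phase for the methoxy member, -47.1 kcal/mol, is lower than that for the bromo member, -45.7 kcal/mol.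

Does the barrier go along with the C1-C9 distance at the transition state in this pair?

In this pair the lower barrier in electronic energy above the separated molecules at ωB97M-V/def2-TZVP//B3LYP-D3(BJ)/def2-SVP in the gas phase goes with the shorter C1-C9 distance at the transition state.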